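`CCOC/[C:9]([CH2:2]OCC)=[O+:5]/[O-:1]`

Two ethoxymethyl groups sit on C9, the central carbon of the reacting unit, in the reaction as drawn: `CCOC/[C:9]([CH2:2]OCC)=[O+:5]/[O-:1]>>CCOC/[C:9](=[CH:2]/OCC)[O:5][OH:1]`. The step drawn here, read from left to right, is a 1,4-shift of a hydrogen from the syn alkyl group of a carbonyl oxide to its end oxygen. The reactant is a neutral molecule that carries two formal charges in this unit: O5, double-bonded to C9, bears the plus charge, and O1, singly bonded to O5, bears the minus charge. One ethoxymethyl group supplies the reacting carbon. C2 is its methylene carbon, bonded to C9, to the oxygen of an ethoxy group and to two hydrogens, and H2 is one of those two. An ether oxygen thus sits directly on the carbon that gives up the hydrogen. H2 passes from C2 to O1: the H2-C2 bond breaks and the H2-O1 bond forms. In the same step, C2-C9 rises to a double bond and C9-O5 drops to a single bond. The product has a new hydroperoxide end, with the former H2 on O1, and neither oxygen there bears a formal charge. Its new carbon-carbon double bond has the ethoxy group and one hydrogen on C2, and the second ethoxymethyl group and O5 on C9. In this class one molecule passes through the saddle point; its barriers here are measured from the reactant at its lowest located minimum, at B3LYP-D3(BJ)/def2-SVP, on that level's own geometries and harmonic frequencies, the gas ideal at 1 atm, 298.15 K. Three terms lead from the electronic barrier to the free energy of activation: zero-point energy, thermal enthalpy, and minus the temperature times the entropy, each as a change. This step's barrier goes from 24.1 kcal/mol in electronic energy to 22.5 kcal/mol in free energy: by -1.6 kcal/mol. 52 steps counted for the class: a median correction of -2.5 kcal/mol, four in five between -3.5 kcal/mol and -2.1 kcal/mol; this step's correction lies over that range. An estimate for a further step of the class: its electronic barrier with 2.5 kcal/mol taken off, give or take 1.0 kcal/mol; at least four counted steps in five bear that out. Tried on this step: 24.1 kcal/mol with 2.5 kcal/mol taken off comes to 21.6 kcal/mol; the calculation gives 22.5 kcal/mol: 0.9 kcal/mol off, inside the margin; the margin is the greater distance from the median to an end of the range, so a step past the end nearer the median may still fall inside it.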